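`C/[CH:9]=[CH:2]/[CH2:4][O:5]/[CH:8]=[CH:7]/c1cccc(C#N)c1`

Notes for later, on one step. C9 carries a methyl group and is double-bonded to C2. C2 is joined to the methylene carbon C4, and C4 sits on the ether oxygen O5. On the other side of O5, C8 is double-bonded to C7, and C7 carries an aryl ring with a cyano group in the meta position. The step as drawn: `C/[CH:9]=[CH:2]/[CH2:4][O:5]/[CH:8]=[CH:7]/c1cccc(C#N)c1>>C[C@H:9]([CH:2]=[CH2:4])[C@@H:7](c1cccc(C#N)c1)[CH:8]=[O:5]`. As drawn, from left to right, this step is a Claisen-type [3,3]-sigmatropic rearrangement of an allyl vinyl or allyl aryl ether, sulfide or amine.

Comparing the two sides: C7-C9 forms and O5-C4 breaks. C8-O5 rises to a double bond, and so does C4-C2. C7-C8 drops to a single bond, and so does C2-C9. The reacting atoms form a ring of six atoms, and this path runs through a boat.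

The forecaster reasoned that cleavage of O5-C4 would give a fairly stabilised allyl-like fragment, and that O5 would gain carbonyl character early. So the forecaster concluded that O5-C4 would be more advanced than C7-C9 at the transition state. That would put the transition state roughly in the middle of the path. The path should run in a single concerted stage, with no intermediate or shoulder. For the barrier, the forecaster expected the aryl and methyl groups to eclipse across the forming bond in the boat, which would place the boat somewhat above the chair. The forecaster thought the aryl group would still lower the barrier by conjugating with the enolate-like character developing at C7-C8.

Now the conventions. For the bonds, the bond orders are of Wiberg's kind, in the IAO basis. The setting, unless another is named: electronic energy, B3LYP-D3(BJ)/def2-SVP, the gas phase, with a barrier measured from the minimum at the reactant end of the path.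

Where does the transition state lie? 40% of the stretch of the path in which the bonds change lies before the transition state. The blind forecast that the transition state would be central holds: judged by how far the bond changes have come at the transition state, 46% on average (under 40% early, over 60% late), the transition state is central; the per cent of the stretch says where it lies on the way, which is another measure.

Look at C7-C9 and O5-C4 there. The point at 40% of the stretch of the path in which the bonds change has an electronic energy at B3LYP-D3(BJ)/def2-SVP in the gas phase of 27.1 kcal/mol above the minimum at the reactant end of the path, with 2.51 Å for C7-C9 (bond order 0.24), 2.09 Å for O5-C4 (0.30).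

For the barrier, the calculation gives a 33.9 kcal/mol barrier at ωB97M-V/def2-TZVP//B3LYP-D3(BJ)/def2-SVP in the gas phase, in electronic energy, above the minimum at the reactant end of the path. Beside it stands a 27.1 kcal/mol barrier at B3LYP-D3(BJ)/def2-SVP in the gas phase, in electronic energy, above the minimum at the reactant end of the path. The blind forecast of 31.0 kcal/mol for the barrier in electronic energy above the minimum at the reactant end of the path at B3LYP-D3(BJ)/def2-SVP in the gas phase lies 3.9 kcal/mol over the calculated value.

Do the two bonds change together or one after the other? The blind forecast that O5-C4 would change before C7-C9 along the path holds: along the path C7-C9 lags behind O5-C4. In numbers, O5-C4 has made half of its change by 29% of the stretch of the path in which the bonds change, and C7-C9 has made half of its change by 62% of that stretch.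

The blind forecast that the path would run in one stage holds: the path has a single stage.

Then C7-C9 and O5-C4 once more. The point at 97% of the stretch of the path in which the bonds change has an electronic energy at B3LYP-D3(BJ)/def2-SVP in the gas phase of 6.9 kcal/mol above the minimum at the reactant end of the path, with 1.72 Å for C7-C9 (bond order 0.85), 2.62 Å for O5-C4 (0.01). The point at 97% of that stretch is not the path's end: its energy stands 15.8 kcal/mol above the minimum at the product end of the path. The step has a reaction energy of -8.9 kcal/mol at B3LYP-D3(BJ)/def2-SVP in the gas phase, in electronic energy, between the minima at the two ends of the path.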